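Start with the groups on the reacting atoms, which you can read straight from the drawing: `C/[N:2]=[N+:9](\C)[N-:1]C(=O)C(F)(F)F.C[CH:5]=[CH2:6]>>C[N:2]1[N:9](C)[N:1](C(=O)C(F)(F)F)[C@@H:5](C)[CH2:6]1`. The step drawn here, read from left to right, is a 1,3-dipolar cycloaddition of an azimine to an alkene.

What do you have on the left? The azimine is a chain of three nitrogens: N2, N9 and N1. N2 carries a methyl group and is joined to N9 by a double bond. N9, the middle atom, carries a second methyl group and the formal positive charge. N1 carries the formal negative charge and a trifluoroacetyl group, a carbonyl whose carbon bears a trifluoromethyl group. The partner is propene: C5 carries a methyl group and one hydrogen, and C6 is the methylene end of the double bond.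

What do you have on the right? You have one molecule with no formal charges, built on a ring of five atoms: N2, N9, N1, C5 and C6. Which bonds are new? N2-C6 forms, and N1-C5 forms. Which are gone? No bond breaks outright, but N2-N9 drops to a single bond, and C6-C5 drops to a single bond. In the product, C5 is a stereocentre, drawn with one configuration.

The comparison is of electronic energies in the gas phase; both levels are run on one set of geometries, from B3LYP-D3(BJ)/def2-SVP; each reaction energy is taken between the separate, relaxed molecules of the two sides. This step's reaction energy is -40.9 kcal/mol at B3LYP/def2-SVP and -49.9 kcal/mol at B3LYP-D3(BJ)/def2-SVP; that is a shift of -9.0 kcal/mol. For this class (232 counted steps), the same change of level shifts the reaction energy by -9.4 kcal/mol in the median, by -10.9 kcal/mol to -7.8 kcal/mol in eight of ten; this step, one of those counted, lies inside that span. On a further step of the class, take 9.4 kcal/mol off the value at B3LYP/def2-SVP, and the result estimates its reaction energy at B3LYP-D3(BJ)/def2-SVP, usually to within 1.6 kcal/mol, that span's farthest reach from its median; the margin tells how well the one level can stand in for the other in this class, not how accurate either is. On this step: -40.9 kcal/mol less 9.4 kcal/mol gives -50.3 kcal/mol, against -49.9 kcal/mol at B3LYP-D3(BJ)/def2-SVP, a gap of 0.4 kcal/mol, inside the margin.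

How often such an estimate holds was counted on some computed cases of the class; for further cases it may hold less often.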